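The two partners are `[CH2:5]=[C:3](Cl)[CH:8]=[O:4]` and `[CH2:9]=[CH:7]OCC`. In the aldehyde, C3 carries the chlorine atom and is joined to two neighbours: the terminal methylene carbon C5, by a double bond, and the formyl carbon C8, which in turn is doubly bonded to O4. The four atoms O4, C8, C3 and C5 thus make up a conjugated chain with an oxygen at one end and a methylene group at the other. In the vinyl ether, the ethoxy group sits on C7, and C9 is the unsubstituted methylene end of the double bond. The product `CCO[C@@H:7]1[CH2:9][O:4][CH:8]=[C:3](Cl)[CH2:5]1` is a six-membered ring containing one oxygen. To reach it, C5-C7 forms and O4-C9 forms. Within the old chain, C5-C3 drops to a single bond, C8-O4 drops to a single bond, and C3-C8 rises to a double bond. In the ether, C7-C9 drops to a single bond. The ethoxy-bearing carbon is therefore attached to the methylene end of the aldehyde, and the free methylene end of the ether goes to the oxygen. The reacting atoms form a ring of six atoms at the transition state, in the exo arrangement.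

From the structures alone, the forecaster reasoned that this pairing sets the polarizations of the two partners against each other. It reasoned that the transition state would then lack the charge-transfer stabilization of the opposite orientation, so the barrier was expected to be raised. The forecaster thought that the mismatch should keep the two new bonds close to even, but that C5 would remain the most electrophilic site of the chain. The carbon-carbon contact was therefore expected to develop ahead of the carbon-oxygen contact, with the carbonyl oxygen pictured as a poor acceptor. Both bonds should nevertheless close in a single event with no intermediate. With such a barrier and a product thought to be only moderately favourable, the forecaster expected the transition state near the middle of the path.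

Two conventions are needed for what comes next: the level is B3LYP-D3(BJ)/def2-SVP in the gas phase and the energies are given in electronic energy, unless something else is named; a barrier is counted from the complex of the two partners. Furthermore, by bond order is meant the Wiberg bond order in the IAO basis, by charge the IAO charge.

The path is followed from the reactant end, and the things to watch are the two contacts that close the ring. On the way up, at 24% of the stretch of the path in which the bonds change the electronic energy at B3LYP-D3(BJ)/def2-SVP in the gas phase is 21.8 kcal/mol above the complex of the two partners, with C5-C7 at 2.32 Å (bond order 0.15), O4-C9 at 2.28 Å (0.12). The next question is where the top lies: the transition state comes at 52% of the stretch of the path in which the bonds change. The climb to that point comes out as a 30.8 kcal/mol barrier in electronic energy above the complex of the two partners at B3LYP-D3(BJ)/def2-SVP in the gas phase. A single-point energy on the same geometries yields a 35.3 kcal/mol barrier in electronic energy above the complex of the two partners at ωB97M-V/def2-TZVP//B3LYP-D3(BJ)/def2-SVP in the gas phase. As to the height, the blind forecast of 25.0 kcal/mol for the barrier in electronic energy above the complex of the two partners at B3LYP-D3(BJ)/def2-SVP in the gas phase lies 5.8 kcal/mol under the calculated value. Concerning the location of the saddle point, the blind forecast that the transition state would be central holds: judged by how far the bond changes have come, the transition state is central.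

Beyond the top, the same two contacts are inspected again on the product side. There, at 76% of the stretch of the path in which the bonds change the electronic energy at B3LYP-D3(BJ)/def2-SVP in the gas phase is 19.9 kcal/mol above the complex of the two partners, with C5-C7 at 1.77 Å (bond order 0.81), O4-C9 at 1.85 Å (0.69). For each new bond the midpoint of its change can also be located: C5-C7 is half changed at 52% of the stretch of the path in which the bonds change, and O4-C9 is half changed at 59% of that stretch. The blind forecast that C5-C7 would change before O4-C9 along the path has the numbers leaning in its favour: they put C5-C7 ahead, though not by enough on every measure for a firm call. On the course of the path as a whole, the forecast that the path would run in one stage holds: along the path the bonds change in one stage.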